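`CC(C)C[N+:7]([B-:8](F)(F)[CH2:5][CH:9]=[CH2:3])=[CH2:4]`

Six atoms make up the ring in which the bonds change: C3, C9, C5, B8, N7 and C4. In the drawn reactant they are a chain with C3 and C4 at its two ends. The reaction as drawn is `CC(C)C[N+:7]([B-:8](F)(F)[CH2:5][CH:9]=[CH2:3])=[CH2:4]>>CC(C)C[N:7]([B:8](F)F)[CH2:4][CH2:3][CH:9]=[CH2:5]`.

In the same step C3-C4 forms and C5-B8 breaks. C9-C5 rises to a double bond, while C3-C9 and N7-C4 each drop to a single bond. The step drawn here, read from left to right, is a transfer of the allyl group from boron to the imine carbon within the adduct of an allylborane with an imine, over a ring of six, giving an aminoborane. At the transition state the ring of six atoms is a chair.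

How high is this saddle point above the reactant, and what happens to that height when the kind of energy, the level or the medium is changed?

Start with the height itself. The level is ωB97M-V/def2-TZVP//B3LYP-D3(BJ)/def2-SVP in the gas phase, the energies are given in electronic energy and a barrier is counted from the reactant at its lowest located minimum, unless something else is named. The calculation gives a barrier of 8.8 kcal/mol in electronic energy above the reactant at its lowest located minimum at ωB97M-V/def2-TZVP//B3LYP-D3(BJ)/def2-SVP in the gas phase.

What do the vibrations do to that height? The next kind of energy along gives a barrier of 9.1 kcal/mol in electronic energy with zero-point energy above the reactant at its lowest located minimum at ωB97M-V/def2-TZVP//B3LYP-D3(BJ)/def2-SVP in the gas phase. The thermal terms then lead to a barrier of 8.3 kcal/mol in enthalpy above the reactant at its lowest located minimum at ωB97M-V/def2-TZVP//B3LYP-D3(BJ)/def2-SVP in the gas phase. The free energy comes out as a barrier of 10.4 kcal/mol in free energy (harmonic, 1 atm) above the reactant at its lowest located minimum at ωB97M-V/def2-TZVP//B3LYP-D3(BJ)/def2-SVP in the gas phase. A second treatment of the soft vibrations yields a barrier of 10.0 kcal/mol in free energy (low modes after Grimme, 1 atm) above the reactant at its lowest located minimum at ωB97M-V/def2-TZVP//B3LYP-D3(BJ)/def2-SVP in the gas phase.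

Does the standard state enter as well? The standard state of a free energy for a dissolved species fixes the concentration to which that free energy refers, in place of a fixed gas pressure. On that footing the step shows a barrier of 10.4 kcal/mol in free energy (harmonic, 1 M) above the reactant at its lowest located minimum at ωB97M-V/def2-TZVP//B3LYP-D3(BJ)/def2-SVP in the gas phase. The second treatment of the soft vibrations, on the same footing, yields a barrier of 10.0 kcal/mol in free energy (low modes after Grimme, 1 M) above the reactant at its lowest located minimum at ωB97M-V/def2-TZVP//B3LYP-D3(BJ)/def2-SVP in the gas phase.

What does the level of theory do when the geometries stay as they are? Level after level on the same structures (the saddle point and the minima on both sides, from B3LYP-D3(BJ)/def2-SVP), the barrier in electronic energy above the reactant at its lowest located minimum in the gas phase reads 5.7 kcal/mol at B3LYP-D3(BJ)/def2-SVP, 8.0 kcal/mol at M06-2X/6-311+G(d,p), 3.7 kcal/mol at PBE0-D3(BJ)/def2-SVP, 8.4 kcal/mol at ωB97X-D/def2-TZVP and 8.8 kcal/mol at ωB97M-V/def2-TZVP.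

Each of these can also be set against the level of the geometry itself. Taking that level as the start, from B3LYP-D3(BJ)/def2-SVP to M06-2X/6-311+G(d,p)//B3LYP-D3(BJ)/def2-SVP the barrier, counted from the reactant at its lowest located minimum, rises by 2.3 kcal/mol; both barriers are in electronic energy in the gas phase. In the same comparison, from B3LYP-D3(BJ)/def2-SVP to PBE0-D3(BJ)/def2-SVP//B3LYP-D3(BJ)/def2-SVP the barrier, counted from the reactant at its lowest located minimum, falls by 2.0 kcal/mol; both barriers are in electronic energy in the gas phase. The third comparison runs alike: from B3LYP-D3(BJ)/def2-SVP to ωB97X-D/def2-TZVP//B3LYP-D3(BJ)/def2-SVP the barrier, counted from the reactant at its lowest located minimum, rises by 2.7 kcal/mol; both barriers are in electronic energy in the gas phase.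

What does a surrounding medium do? In the calculation, going from the gas phase to a conductor-like polarizable continuum model of acetonitrile at B3LYP-D3(BJ)/def2-SVP, in electronic energy, raises the barrier, counted from the reactant at its lowest located minimum, by 1.8 kcal/mol. With the second model of that solvent, going from the gas phase to the SMD (solvation model based on density) continuum model of acetonitrile at B3LYP-D3(BJ)/def2-SVP, in electronic energy, raises the barrier, counted from the reactant at its lowest located minimum, by 1.9 kcal/mol. Turning to the other solvent, going from the gas phase to the SMD (solvation model based on density) continuum model of toluene at B3LYP-D3(BJ)/def2-SVP, in electronic energy, moves the barrier, counted from the reactant at its lowest located minimum, by 0.9 kcal/mol: the two values count as about the same.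

Where does the step lead? It ends in the aminoborane `C=CCCN(CC(C)C)B(F)F`. The step closes with a reaction energy of -22.4 kcal/mol in electronic energy between the minima at the two ends of the path at B3LYP-D3(BJ)/def2-SVP in the gas phase. The path ends with a reaction energy of -23.4 kcal/mol in electronic energy between the minima at the two ends of the path at ωB97M-V/def2-TZVP//B3LYP-D3(BJ)/def2-SVP in the gas phase.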